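Two new bonds have to be made in `COC(=O)C[C:4]#[N+:7][S-:3].C/[CH:8]=[CH:9]/CC#N>>COC(=O)C[C:4]1=[N:7][S:3][C@@H:9](CC#N)[C@@H:8]1C`: C4-C8 forms and S3-C9 forms. No bond breaks outright; the other two changes are changes of bond order. C4-N7 drops from a triple to a double bond, and C8-C9 drops to a single bond. The first partner is a nitrile sulfide, `COC(=O)C[C:4]#[N+:7][S-:3]`. Its reacting unit is a chain of three atoms: C4 is triple-bonded to N7, N7 bears a formal positive charge, and S3, at the end of the chain, bears a formal negative charge. C4 also carries a methylene group, and that methylene carries the methyl ester group, which stays unchanged through the step. The second partner, `C/[CH:8]=[CH:9]/CC#N`, is an alkene drawn trans: C8 bears a methyl group and C9 bears a cyanomethyl group, and each of these carbons keeps its one hydrogen. The cyano group also stays unchanged. The two ends of the three-atom chain, C4 and S3, each take up one alkene carbon, so a ring closes. The drawn product, `COC(=O)C[C:4]1=[N:7][S:3][C@@H:9](CC#N)[C@@H:8]1C`, shows which end goes to which carbon: C4 is joined to the methyl-bearing C8, and S3 to the cyanomethyl-bearing C9. That product has a five-membered ring of C4, N7, S3, C9 and C8, in that order. Its formal charges are gone: N7 carries a double bond to C4 and a single bond to S3, and S3 has two single bonds, one to N7 and one to C9. C8 and C9 are drawn as stereocentres in the product. All four bond changes belong to the same step.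

Each number in a solvent rests on single points at the gas-phase geometries, in electronic energy at B3LYP-D3(BJ)/def2-SVP, and is set against the gas phase; the barrier is counted from the complex of the two partners; up to 0.5 kcal/mol counts as about the same. For this step the calculation finds a barrier of 13.3 kcal/mol in the gas phase. In acetonitrile the conductor-like model raises the barrier by 1.5 kcal/mol and SMD raises it by 2.0 kcal/mol. In toluene the conductor-like model raises the barrier by 0.8 kcal/mol and SMD raises it by 1.5 kcal/mol. Acetonitrile leaves the barrier 0.7 kcal/mol above where toluene leaves it, both in the conductor-like model. The charges are IAO charges. The labelled atoms are, as drawn, C4, N7 and S3 of the nitrile sulfide and C8 and C9 of the alkene; at them C4-C8 and S3-C9 form, C4-N7 drops from a triple to a double bond, and C8-C9 drops to a single bond. At the transition state the labelled atoms bear about as much charge, signs aside, as at the reactant end of the path. Take 100 steps computed alike whose labelled atoms bear about as much charge, signs aside, at the transition state: acetonitrile in the conductor-like model lowers the barrier in 46 of them, leaves it about the same in 36 and raises it in 18; this step is among the 18 with the higher barrier; in SMD acetonitrile raises this step's barrier.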